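`CC(=O)Oc1cc[c:9]([O:3]/[C:7](C)=[N:6]/C)cc1`

C9 is a carbon of a benzene ring, and at the para position across that ring sits an acetoxy group. On C9 stands O3, which links the ring to C7. C7 carries a methyl group and a double bond to N6, and N6 carries a methyl group of its own. The chain of reacting atoms thus runs C9, O3, C7, N6, with the acetoxy group at the far side of the ring.

The reaction as drawn is `CC(=O)Oc1cc[c:9]([O:3]/[C:7](C)=[N:6]/C)cc1>>CC(=O)Oc1cc[c:9]([N:6](C)[C:7](C)=[O:3])cc1`. Reading across the arrow, C9-O3 breaks and C9-N6 forms. O3-C7 rises to a double bond, and C7-N6 drops to a single bond. The ring has passed from oxygen to nitrogen. N6 keeps its methyl group and now also bears C7, which has become the carbon of an acetyl group. The acetoxy group is drawn alike on both sides. As drawn, from left to right, this step is a Chapman rearrangement.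

On which structures do the energies stand? The saddle point and the minima on both sides were optimised at B3LYP-D3(BJ)/def2-SVP, in gas phase. Every other level in this text is a single point on those geometries. Two questions are open. How high is the barrier at the geometry's own level, and how far does the number differ at the others? Barriers are counted from the reactant at its lowest located minimum; unless something else is named they are given in electronic energy, in the gas phase, at B3LYP-D3(BJ)/def2-SVP.

Which way does each shift go, and by how much? Begin with the dispersion term of the geometry's own level, the one part of its name that can be taken away on its own. At B3LYP-D3(BJ)/def2-SVP, in electronic energy, the D3(BJ) dispersion term moves the barrier, counted from the reactant at its lowest located minimum, by 0.2 kcal/mol, which counts as about the same.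

The next level differs in both parts of its name. Going from B3LYP-D3(BJ)/def2-SVP to M06-2X/6-311+G(d,p)//B3LYP-D3(BJ)/def2-SVP, in electronic energy in the gas phase, raises the barrier, counted from the reactant at its lowest located minimum, by 2.4 kcal/mol.

The same question goes to the remaining level. Going from B3LYP-D3(BJ)/def2-SVP to ωB97X-D/def2-TZVP//B3LYP-D3(BJ)/def2-SVP, in electronic energy in the gas phase, moves the barrier, counted from the reactant at its lowest located minimum, by 0.0 kcal/mol, which counts as about the same.

With the shifts told, what are the barriers themselves? With the saddle point and the minima on both sides kept as optimised at B3LYP-D3(BJ)/def2-SVP, the barrier in electronic energy above the reactant at its lowest located minimum in the gas phase comes to 40.9 kcal/mol at B3LYP-D3(BJ)/def2-SVP, 41.1 kcal/mol at B3LYP/def2-SVP, 43.3 kcal/mol at M06-2X/6-311+G(d,p) and 40.9 kcal/mol at ωB97X-D/def2-TZVP.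

The far end of the path is still open: where does the product side lie against the reactant side, level by level? The geometry's own level comes to a -21.5 kcal/mol reaction energy in electronic energy between the separate, relaxed molecules of the two sides at B3LYP-D3(BJ)/def2-SVP in the gas phase. Next in the same order stands a -19.2 kcal/mol reaction energy in electronic energy between the separate, relaxed molecules of the two sides at B3LYP/def2-SVP//B3LYP-D3(BJ)/def2-SVP in the gas phase. The third entry is a -21.0 kcal/mol reaction energy in electronic energy between the separate, relaxed molecules of the two sides at M06-2X/6-311+G(d,p)//B3LYP-D3(BJ)/def2-SVP in the gas phase. The step closes with a -22.2 kcal/mol reaction energy in electronic energy between the separate, relaxed molecules of the two sides at ωB97X-D/def2-TZVP//B3LYP-D3(BJ)/def2-SVP in the gas phase.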